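The ethyl partner `CC[C:10](=[C:9]=[O:8])[C:6](C)=[O:3]` carries its ethyl group on C10, and C10 is bonded to the ketene carbon C9 and to the acetyl carbon C6. The 3-pyridyl partner `C[C:6](=[O:3])[C:10](c1cccnc1)=[C:9]=[O:8]` has the same skeleton with a 3-pyridyl ring on C10. The other molecule in both reactions is `CO[C:7]#[CH:5]`, with its methoxy group on C7 and a hydrogen on C5.

Which bonds are made? The ethyl reaction as drawn is `CC[C:10](=[C:9]=[O:8])[C:6](C)=[O:3].CO[C:7]#[CH:5]>>CC[c:10]1[c:9](=[O:8])[cH:5][c:7](OC)[o:3][c:6]1C`. O3-C7 and C9-C5 both form, and the product ring runs through O3, C6, C10, C9, C5 and C7. The group that varies sits on C10, an atom that forms neither new bond, directly beside C9, which forms one.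

What should the ring on C10 do? The forecaster pictured the methoxy alkyne attacking C9 as a nucleophile. It reasoned that the 3-pyridyl ring would spread the negative charge building on the ketene fragment and lower its acceptor orbital. The forecaster argued that the ethyl group would leave that fragment somewhat less electrophilic. It expected part of the ring's advantage to be spent on the reactant. The forecaster expected the 3-pyridyl member to have the lower barrier, and it guessed how wide the gap would be.

The level is ωB97M-V/def2-TZVP//B3LYP-D3(BJ)/def2-SVP in the gas phase and the energies are given in electronic energy, unless something else is named; a barrier is counted from the separated molecules. On the order of the two barriers: the blind forecast that the 3-pyridyl member would have the lower barrier holds: the barrier in electronic energy above the separated molecules at ωB97M-V/def2-TZVP//B3LYP-D3(BJ)/def2-SVP in the gas phase for the 3-pyridyl member, 11.0 kcal/mol, is lower than that for the ethyl member, 13.3 kcal/mol. The blind forecast of 1.5 kcal/mol for the gap by which the 3-pyridyl member would lie below the other, both barriers taken in electronic energy above the separated molecules at ωB97M-V/def2-TZVP//B3LYP-D3(BJ)/def2-SVP in the gas phase, came out 0.8 kcal/mol too small, which counts as a hit. In the calculation, the barrier in electronic energy above the separated molecules at ωB97M-V/def2-TZVP//B3LYP-D3(BJ)/def2-SVP in the gas phase of the ethyl member lies 2.3 kcal/mol above that of the 3-pyridyl member.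

What do the two transition states look like? Bond orders are Wiberg bond orders in the IAO basis, at B3LYP-D3(BJ)/def2-SVP. The group on C10 stands beside C9, and the bond to ask about is C9-C5. At the transition state of the ethyl member, C9-C5 is further along than O3-C7, and C9-C5 is further along than O3-C7 at the transition state of the 3-pyridyl member. The transition state is early in both members.

How do the forming bonds compare between the members? For their lengths and progress, the two members are about the same in the O3-C7 distance, the C9-C5 distance, the mean share of their change in bond order that the two forming bonds have made and the synchronicity, all at the transition state.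

Where does the step end? For the step as a whole, the reaction energy in electronic energy between the separate, relaxed molecules of the two sides at ωB97M-V/def2-TZVP//B3LYP-D3(BJ)/def2-SVP in the gas phase for the 3-pyridyl member, -73.0 kcal/mol, and that for the ethyl member, -72.9 kcal/mol, are about the same.

How far does the gap hang on the level of theory? The barrier in electronic energy above the separated molecules at B3LYP-D3(BJ)/def2-SVP in the gas phase for the 3-pyridyl member, 5.6 kcal/mol, is lower than that for the ethyl member, 7.2 kcal/mol.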